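The forecaster thought first of one cyclic arrangement at the sight of `[C@@]12(/[CH:11]=[N:8]/c3ccc(F)cc3)C[C@H](O)CC[C@@]1(C)[C@H]1C(=CC2)CC1.C/[CH:2]=[CH:5]\[N:4]1CCC[C@H]1[C:10]([OH:1])=O>>C1C=C2CC[C@H]2[C@@]2(CC[C@H](C[C@]21[C@@H:11]([C@H:2](/[CH:5]=[N+:4]1\CCC[C@H]1[C:10](=O)[O-:1])C)[NH:8]c1ccc(cc1)F)O)C`: C2 would attack C11 while O1 would hand H1 to N8. The change drawn is an addition of a proline enamine to an imine. In the substrate, N8 bears a para-fluorophenyl ring and C11 stands on a ring carbon that carries no hydrogen. In the propanal proline enamine, N4 is the ring nitrogen of the proline unit and O1 bears H1. Two bonds form, C11-C2 and N8-H1, and H1-O1 breaks. C5-C2 falls to a single bond, N4-C5 becomes double and C11-N8 becomes a single bond. In the product, N4 bears a formal positive charge and O1 a formal negative charge.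

The forecaster argued that acid activation of the imine should lower the barrier strongly and that the enamine should act as a strong donor. The forecaster judged that the quaternary ring carbon next to C11 would hinder approach. It reasoned that charge separation toward the ion pair would go unrewarded and that internal ion pairing would compensate for much of that cost. The forecaster inferred a single value for the barrier from these effects. For the proton, the forecaster reasoned that N8 would turn strongly basic as C2 added to C11, so that transfer would run along with carbon-carbon bond formation. The carboxylate was expected to be poorly stabilised, so H1 should not have left O1 entirely at the transition state. The forecaster pictured H1 in flight and closer to O1 than to N8 with the H1-O1 bond stretched beyond its normal length.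

OrbMol v2 (a neural network potential) gave both geometries and energies. Here, energies are gas-phase electronic energy, counted from the two partners' complex, save where noted. The climb comes out as a barrier of 29.0 kcal/mol. The blind forecast of 12.0 kcal/mol for the barrier proved 17.0 kcal/mol too low. For the step as drawn, the computation gives a 17.2 kcal/mol reaction energy, between the minima at either end. A single initial conformer lies behind the barrier.

Throughout, the bond orders are of Wiberg's kind, from GFN2-xTB. The new carbon-carbon bond appears in the product with a C11-C2 length of 1.61 Å at the path's product end. The saddle point has C11-C2 of length 2.21 Å at the saddle point, with a C11-C2 bond order of 0.37. Around the reacting centres the calculation yields a C5-C2 bond order of 1.35, an N4-C5 bond order of 1.44 and a C11-N8 bond order of 1.34. The carboxyl group carries an O1-C10 bond order of 1.45.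

The proton comes next. The nitrogen side of the saddle point has an N8-H1 bond order of 0.86. The product has an N8-H1 distance of 1.01 Å at the path's end, and the optimised saddle point has an N8-H1 length of 1.03 Å in the transition state. The guess of 1.32 Å for N8-H1 ended up 0.29 Å too long. On the oxygen side, the saddle point has an H1-O1 bond order of 0.03. The reactant has H1-O1 of length 0.98 Å at the path's start, and the saddle point has H1-O1 at 1.92 Å in the transition state. The guess of 1.20 Å for H1-O1 lay 0.72 Å too short. The potential was trained to match ωB97M-V/def2-TZVPD. To agree with DFT on like steps, the energy of the saddle point was lowered by three tenths of a kcal/mol.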